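Consider the rearrangement `O[C:2]1([O+:6]=[CH-:9])CC1>>O[C:2]1([CH:9]=[O:6])CC1`, in which a cyclopropane carbon that bears a hydroxyl group exchanges its oxygen neighbour for a carbon neighbour. How high is the barrier above the reactant, and what are the lengths of C2-O6 and C2-C9 at the transition state? The energies at B97-D3/def2-mSVP are electronic energies in the gas phase, each side as the set optimised it: the energies and the saddle point come from the data set of Grambow, Pattanaik and Green, which checked that the motion of the imaginary mode fits the bonds that change and reports no path followed down from the saddle point. Ours, at B3LYP-D3(BJ)/def2-SVP on the set's geometries, are the bond orders (Wiberg, IAO basis), the IAO charges and any energy named at that level. The set lists the step the other way round, so the barrier at the set's level is counted from the set's energies of the saddle point and of the side told here as the reactant.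

The solution begins with the drawn structures. In the reactant, C2 is bonded to O6, which carries a formal positive charge and is doubly bonded to C9, a carbon with one hydrogen and a formal negative charge. In the product, C2 is bonded to C9, and C9 and O6 make up an aldehyde group with no formal charges. Between the two pictures C2-O6 breaks and C2-C9 forms, while the cyclopropane ring and the hydroxyl group are drawn alike on both sides. C2, O6 and C9 are the only reacting atoms, so the transition state holds them in a ring of three atoms.

What separations does C2 keep to its two partners in that ring? The optimised saddle point shows lengths of 1.87 Å for C2-O6 and 2.05 Å for C2-C9 at the transition state. For reference, the optimised minima have C2-O6 measuring 1.48 Å in the reactant and C2-C9 measuring 1.48 Å in the product.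

How much of each bond is present there? The bond-order analysis assigns a bond order of 0.38 for C2-O6 at the transition state and a bond order of 0.31 for C2-C9. On the position of this structure between the two sides, the saddle point is central.

Is it a true saddle point? The frequency analysis returns a single imaginary frequency of 917i cm-1.

How high does it lie? The calculation gives a 46.9 kcal/mol barrier above the reactant. What does removing the formal charges return? The step has a reaction energy of -68.1 kcal/mol. The way back then faces a 115.0 kcal/mol reverse barrier above the product.

Answer: a barrier of 46.9 kcal/mol above the reactant at B97-D3/def2-mSVP; C2-O6 at 1.87 Å and C2-C9 at 2.05 Å at the transition state.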